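`C[c:7]1[n:6][n:9][n:2](-c2ccc(-c3ccccn3)cc2)[n:4]1`

Here is the ring on the board. C7 carries a methyl group. N2 carries a phenyl ring, and that ring bears a pyridyl group at its para position. N4 stands between C7 and N2, bonded to both, and N6 and N9 close the five-membered ring on the other side. So the two substituted atoms have N4 as their shared neighbour, and the pair N6 and N9 carries no group at all.

The step as drawn is `C[c:7]1[n:6][n:9][n:2](-c2ccc(-c3ccccn3)cc2)[n:4]1>>C[C:7]#[N+:4][N-:2]c1ccc(-c2ccccn2)cc1.[N:6]#[N:9]`. As drawn, from left to right, this step is a loss of dinitrogen from a 2,5-disubstituted tetrazole to a nitrile imine.

Two ring bonds must break, C7-N6 and N2-N9. The pair N6 and N9 leaves as dinitrogen, and N9-N6 ends as its triple bond. On the other fragment, C7-N4 is drawn triple, with a positive formal charge on N4 and a negative one on N2.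

What do we want to know? How high is the saddle point above the tetrazole? How much energy lies between the two sides of the step? And how far do those numbers differ from level to level?

The saddle point and the minima on both sides were optimised at B3LYP-D3(BJ)/def2-SVP, and every other level here is a single point on those geometries. Before any number goes on the board, we fix one convention: unless something else is named, an energy here is an electronic energy at B3LYP-D3(BJ)/def2-SVP in the gas phase, and a barrier is counted from the reactant at its lowest located minimum.

We begin with the level of the optimisation itself. The saddle point of this step stands at a barrier of 38.8 kcal/mol in electronic energy above the reactant at its lowest located minimum at B3LYP-D3(BJ)/def2-SVP in the gas phase. For the whole step, from the tetrazole to the nitrile imine and dinitrogen, the calculation has a 21.2 kcal/mol reaction energy in electronic energy between the separate, relaxed molecules of the two sides at B3LYP-D3(BJ)/def2-SVP in the gas phase.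

Now we keep the functional of the optimisation and change only the basis set. What becomes of our two numbers? On the same geometries we now find a barrier of 35.5 kcal/mol in electronic energy above the reactant at its lowest located minimum at B3LYP-D3(BJ)/def2-TZVP//B3LYP-D3(BJ)/def2-SVP in the gas phase. The whole step carries a 14.8 kcal/mol reaction energy in electronic energy between the separate, relaxed molecules of the two sides at B3LYP-D3(BJ)/def2-TZVP//B3LYP-D3(BJ)/def2-SVP in the gas phase. In electronic energy in the gas phase, the change from B3LYP-D3(BJ)/def2-SVP to B3LYP-D3(BJ)/def2-TZVP//B3LYP-D3(BJ)/def2-SVP lowers the barrier, counted from the reactant at its lowest located minimum, by 3.2 kcal/mol.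

Next we hold that basis set and change the functional. What becomes of this saddle point? The calculation arrives at a barrier of 45.0 kcal/mol in electronic energy above the reactant at its lowest located minimum at PBE0-D3(BJ)/def2-TZVP//B3LYP-D3(BJ)/def2-SVP in the gas phase. For the whole step it has a 26.5 kcal/mol reaction energy in electronic energy between the separate, relaxed molecules of the two sides at PBE0-D3(BJ)/def2-TZVP//B3LYP-D3(BJ)/def2-SVP in the gas phase. In electronic energy in the gas phase, the change from B3LYP-D3(BJ)/def2-SVP to PBE0-D3(BJ)/def2-TZVP//B3LYP-D3(BJ)/def2-SVP raises the barrier, counted from the reactant at its lowest located minimum, by 6.3 kcal/mol.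

One more functional goes on that basis set. On the same geometries we write down a barrier of 46.7 kcal/mol in electronic energy above the reactant at its lowest located minimum at ωB97M-V/def2-TZVP//B3LYP-D3(BJ)/def2-SVP in the gas phase. The two sides of the step stand at a 22.3 kcal/mol reaction energy in electronic energy between the separate, relaxed molecules of the two sides at ωB97M-V/def2-TZVP//B3LYP-D3(BJ)/def2-SVP in the gas phase. In electronic energy in the gas phase, the change from B3LYP-D3(BJ)/def2-SVP to ωB97M-V/def2-TZVP//B3LYP-D3(BJ)/def2-SVP raises the barrier, counted from the reactant at its lowest located minimum, by 7.9 kcal/mol.

Two levels remain, each with its own functional and its own basis set. The saddle point comes out at a barrier of 46.2 kcal/mol in electronic energy above the reactant at its lowest located minimum at ωB97X-D/6-311+G(d,p)//B3LYP-D3(BJ)/def2-SVP in the gas phase. The whole step carries a 23.2 kcal/mol reaction energy in electronic energy between the separate, relaxed molecules of the two sides at ωB97X-D/6-311+G(d,p)//B3LYP-D3(BJ)/def2-SVP in the gas phase. In electronic energy in the gas phase, the change from B3LYP-D3(BJ)/def2-SVP to ωB97X-D/6-311+G(d,p)//B3LYP-D3(BJ)/def2-SVP raises the barrier, counted from the reactant at its lowest located minimum, by 7.4 kcal/mol.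

That leaves the last one for the end of the board. The calculation there gives a barrier of 47.6 kcal/mol in electronic energy above the reactant at its lowest located minimum at M06-2X/6-31G(d)//B3LYP-D3(BJ)/def2-SVP in the gas phase. For the whole step we write down a 25.1 kcal/mol reaction energy in electronic energy between the separate, relaxed molecules of the two sides at M06-2X/6-31G(d)//B3LYP-D3(BJ)/def2-SVP in the gas phase. In electronic energy in the gas phase, the change from B3LYP-D3(BJ)/def2-SVP to M06-2X/6-31G(d)//B3LYP-D3(BJ)/def2-SVP raises the barrier, counted from the reactant at its lowest located minimum, by 8.8 kcal/mol.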